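Every path in this case starts from the same two molecules, the diene `[CH2:4]=[CH:7]/[CH:2]=[CH:8]/OC(C)=O` and the aldehyde `[O:1]=[CH:5]c1ccccc1Cl`. In the diene, C8 carries the oxygen of the ester group and C4 is the methylene end, while C8-C2 and C7-C4 are the two drawn double bonds, linked through C2-C7. In the aldehyde, C5 carries the chlorinated benzene ring and is double-bonded to O1. One of the four paths, the endo ortho path, is drawn in full as `CC(=O)O/[CH:8]=[CH:2]/[CH:7]=[CH2:4].Clc1ccccc1[CH:5]=[O:1]>>CC(=O)O[C@H:8]1[CH:2]=[CH:7][CH2:4][O:1][C@H:5]1c1ccccc1Cl`.

Two bonds form on every path, and a ring of six atoms closes from C8, C2, C7, C4, C5 and O1. The fork has two branches. One branch concerns which end of the diene meets which atom of the aldehyde. On the two ortho paths, C8-C5 and C4-O1 form, and C8 and C5 end up as direct neighbours in the ring. On the two meta paths, C4-C5 and C8-O1 form, and O1 stands between C8 and C5 in the ring.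

The other branch carries the names endo and exo, and the bonds made are the same within each pair. The endo ortho path leads to `CC(=O)O[C@H:8]1[CH:2]=[CH:7][CH2:4][O:1][C@H:5]1c1ccccc1Cl` and the exo ortho path to `CC(=O)O[C@H:8]1[CH:2]=[CH:7][CH2:4][O:1][C@@H:5]1c1ccccc1Cl`, two products that differ in the configuration at C5. The exo meta path leads to `CC(=O)O[C@H:8]1[CH:2]=[CH:7][CH2:4][C@H:5](c2ccccc2Cl)[O:1]1` and the endo meta path to `CC(=O)O[C@@H:8]1[CH:2]=[CH:7][CH2:4][C@H:5](c2ccccc2Cl)[O:1]1`, two products that differ in the configuration at C8. In all four products C2-C7 has risen to a double bond, while C8-C2, C7-C4 and C5-O1 have dropped to single bonds.

Two measures serve below, the distance and the bond order; by bond order is meant the Wiberg bond order in the IAO basis, at B3LYP-D3(BJ)/def2-SVP. This leaves several questions open. How far have the new bonds come at each transition state? How high is each barrier, and which barriers stand apart from one another? How evenly do the two new bonds form? And what happens to the reaction energy across the four paths?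

Each transition state has its reacting atoms in a ring of six atoms, with the endo shape on two paths and the exo shape on the other two. The saddle point of the endo ortho path has 2.16 Å for C8-C5 and 1.88 Å for C4-O1 at the transition state of the endo ortho path, and the two forming bonds have made 45% of their change in bond order on average. Along the exo meta path, the optimised structure has 2.09 Å for C4-C5 and 1.97 Å for C8-O1 at the transition state of the exo meta path, and the two forming bonds have made 43% of their change in bond order on average. The exo ortho path comes to 2.16 Å for C8-C5 and 1.88 Å for C4-O1 at the transition state of the exo ortho path, and the two forming bonds have made 44% of their change in bond order on average. The endo meta path shows 2.04 Å for C4-C5 and 2.00 Å for C8-O1 at the transition state of the endo meta path, and the two forming bonds have made 41% of their change in bond order on average.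

The barriers come next, and energies are given in electronic energy at ωB97M-V/def2-TZVP//B3LYP-D3(BJ)/def2-SVP in the gas phase and a barrier is counted from the separated molecules, unless something else is named. Across the four paths, in rising order of the barrier in electronic energy above the separated molecules at ωB97M-V/def2-TZVP//B3LYP-D3(BJ)/def2-SVP in the gas phase: the endo meta path, 17.9 kcal/mol, and the exo meta path, 18.9 kcal/mol, about the same; the endo ortho path, 23.1 kcal/mol; the exo ortho path, 24.7 kcal/mol. For the pair of meta paths, the barrier in electronic energy above the separated molecules at ωB97M-V/def2-TZVP//B3LYP-D3(BJ)/def2-SVP in the gas phase of the exo meta path and that of the endo meta path lie 1.0 kcal/mol apart, which counts as about the same, and the endo meta path and the exo meta path lie too close to name a winner. Turning to the ortho paths, the barrier in electronic energy above the separated molecules at ωB97M-V/def2-TZVP//B3LYP-D3(BJ)/def2-SVP in the gas phase of the endo ortho path lies 5.2 kcal/mol above that of the endo meta path. In the same comparison, the barrier in electronic energy above the separated molecules at ωB97M-V/def2-TZVP//B3LYP-D3(BJ)/def2-SVP in the gas phase of the exo ortho path lies 6.8 kcal/mol above that of the endo meta path. The series as a whole has a range of 6.8 kcal/mol between the lowest and the highest value of the barrier in electronic energy above the separated molecules at ωB97M-V/def2-TZVP//B3LYP-D3(BJ)/def2-SVP in the gas phase in the series.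

What do the saddle points look like when set side by side? On the balance between the two new bonds, in rising order of the synchronicity at the transition state: the endo meta path, 0.84; the exo meta path, 0.90, and the endo ortho path, 0.92, and the exo ortho path, 0.92, about the same. As for the place of the saddle point along each path, the transition state is central in all four paths.

Now the product side, in the order in which the products were drawn above. For the first, the calculation gives a reaction energy on the endo ortho path of -26.7 kcal/mol in electronic energy between the separate, relaxed molecules of the two sides at ωB97M-V/def2-TZVP//B3LYP-D3(BJ)/def2-SVP in the gas phase. Next stands a reaction energy on the exo ortho path of -25.7 kcal/mol in electronic energy between the separate, relaxed molecules of the two sides at ωB97M-V/def2-TZVP//B3LYP-D3(BJ)/def2-SVP in the gas phase. The third product comes with a reaction energy on the exo meta path of -32.2 kcal/mol in electronic energy between the separate, relaxed molecules of the two sides at ωB97M-V/def2-TZVP//B3LYP-D3(BJ)/def2-SVP in the gas phase. The fourth comes with a reaction energy on the endo meta path of -29.5 kcal/mol in electronic energy between the separate, relaxed molecules of the two sides at ωB97M-V/def2-TZVP//B3LYP-D3(BJ)/def2-SVP in the gas phase.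

Does the reaction energy go along with the barrier here?

Among the four paths, in every pair that differs in both, the lower barrier in electronic energy above the separated molecules at ωB97M-V/def2-TZVP//B3LYP-D3(BJ)/def2-SVP in the gas phase goes with the lower reaction energy between the separate, relaxed molecules of the two sides; in one further pair the barrier differs though the reaction energy does not.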